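`CC(C)(C)[N:1]=[N+:6]=[N-:8].C[C:7](CO)=[CH2:4]`

Five atoms make up the ring in which the bonds change: N1, N6 and N8 of the azide chain, and C4 and C7 of the alkene. The reaction as drawn runs `CC(C)(C)[N:1]=[N+:6]=[N-:8].C[C:7](CO)=[CH2:4]>>CC(C)(C)[N:1]1[N:6]=[N:8][CH2:4][C@@:7]1(C)CO`. The step drawn here, read from left to right, is a 1,3-dipolar cycloaddition of an azide to an alkene.

On the left stand two molecules. In the azide `CC(C)(C)[N:1]=[N+:6]=[N-:8]`, a tert-butyl group sits on N1, N6 is the middle nitrogen with a formal positive charge, and N8 is the terminal nitrogen with a formal negative charge. In the alkene `[CH2:4]=[C:7](C)CO`, C4 is the methylene end of the double bond, and C7, the other end, carries a methyl group and a hydroxymethyl group. On the right stands a single molecule, `CC(C)(C)[N:1]1[N:6]=[N:8][CH2:4][C@@:7]1(C)CO`, in which N1 is joined to N6, N6 to N8, N8 to C4, C4 to C7, and C7 back to N1. The tert-butyl group stays on N1, and C4 is now a ring methylene between N8 and C7.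

Two bonds form, N1-C7 and N8-C4. Each joins one end of the azide chain to one end of the alkene: the substituted nitrogen N1 meets the substituted carbon C7, and the terminal nitrogen N8 meets the methylene carbon C4. N1-N6 drops to a single bond, and C7-C4 drops to a single bond.

What remains open is put to the path itself, starting from the reactant end. Energies and bond orders first need their convention: unless something else is named, barriers are counted from the complex of the two partners and given in electronic energy, in the gas phase, at B3LYP-D3(BJ)/def2-SVP. Bond orders are Wiberg bond orders in the IAO basis and charges are IAO charges.

On the climb, the atoms to look at are N1 with C7, and N8 with C4. 27% of the way along the stretch of the path in which the bonds change, the electronic energy at B3LYP-D3(BJ)/def2-SVP in the gas phase lies 20.1 kcal/mol above the complex of the two partners; N1-C7 measures 2.41 Å (bond order 0.15), N8-C4 measures 2.21 Å (0.24).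

Where does the transition state lie? The transition state comes at 42% of the stretch of the path in which the bonds change. How high does it stand? The calculation gives a 22.4 kcal/mol barrier at B3LYP-D3(BJ)/def2-SVP in the gas phase, in electronic energy, above the complex of the two partners. Beside it stands a 26.6 kcal/mol barrier at ωB97M-V/def2-TZVP//B3LYP-D3(BJ)/def2-SVP in the gas phase, in electronic energy, above the complex of the two partners. How far have the two forming bonds come at that saddle point? At the transition state the two forming bonds stand, on average, at 37% of their change in bond order; under 40% counts as early and over 60% as late, so it is early; the per cent of the stretch measures something else, the place on the way. The path has a single stage.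

On the product side of the transition state, the atoms to look at are again N1 with C7, and N8 with C4. 97% of the way along the stretch of the path in which the bonds change, the electronic energy at B3LYP-D3(BJ)/def2-SVP in the gas phase lies 4.9 kcal/mol below the complex of the two partners; N1-C7 measures 1.68 Å (bond order 0.83), N8-C4 measures 1.48 Å (0.98). The point at 97% of that stretch is not the path's end: its energy stands 10.6 kcal/mol above the minimum at the product end of the path. The step has a reaction energy of -15.5 kcal/mol at B3LYP-D3(BJ)/def2-SVP in the gas phase, in electronic energy, between the minima at the two ends of the path.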